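The forecaster could see the structures, the bonds that change, the level, the medium and the question; it could see no number of the calculation. The step as drawn is `CO[c:6]1o[cH:2][cH:8][cH:5]1.c1coc([CH:4]=[O:7])n1>>CO[C@@:6]12O[C@@H:2]([CH:8]=[CH:5]1)[C@@H:4](c1ncco1)[O:7]2`. As drawn, from left to right, this step is a hetero-Diels-Alder reaction of a diene with a heterodienophile. Partner A is `CO[c:6]1[cH:5][cH:8][cH:2]o1`, which bears C2, C5, C6 and C8, and partner B is `[O:7]=[CH:4]c1ncco1`, which bears C4 and O7.

Read off the drawing, C2 is the unsubstituted ring carbon next to the ring oxygen of partner A, and C6 is the ring carbon on the other side of that oxygen, the one bearing the methoxy group. C4 is the aldehyde carbon of partner B and O7 is its oxygen. The aldehyde group stands on the ring carbon between the oxygen and the nitrogen of a five-membered ring. Two bonds form, C2-C4 and C6-O7. In the drawn product, C8-C5 rises to a double bond, C2-C8 and C5-C6 drop to single bonds, and C4-O7 drops to a single bond. C6 ends with three oxygen atoms attached. This path is the endo one, and at its transition state the reacting atoms form a ring of six atoms.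

From these structures the forecaster reasoned that the oxygen of the methoxy group would push electron density through the ring and make C2 the nucleophilic end. It thought that C6 could best carry positive charge and that C4 would be electrophilic. The forecaster expected C2 to reach toward C4 ahead of O7 closing on C6; it pictured the carbon-carbon bond as advanced and the carbon-oxygen bond as still long. The forecaster reasoned that the furan ring should pay a price in the cycloaddition and that a carbonyl group should be a reluctant partner despite the methoxy group. The forecaster judged the transition state central overall because the two bonds should be so unequal.

Turning to the calculated structure, the saddle point has a single imaginary frequency of 393i cm-1. Its forming carbon-carbon bond stands at a C2-C4 distance of 1.83 Å at the transition state. The forecast of 2.05 Å for C2-C4 came out 0.22 Å too long. The carbon-oxygen closure shows a C6-O7 distance of 2.07 Å. The forecast of 2.55 Å for C6-O7 came out 0.48 Å too long. The same two bonds end at a C2-C4 distance of 1.59 Å at the product end of the path and a C6-O7 distance of 1.47 Å.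

The next question is how high the saddle point lies. For these energies, here the level is PBE0-D3(BJ)/def2-TZVP//B3LYP-D3(BJ)/def2-SVP in the gas phase, energies are told in electronic energy and a barrier is measured from the separated molecules, save where something else is named. The calculation's first figure is an 11.4 kcal/mol barrier at B3LYP-D3(BJ)/def2-SVP in the gas phase, in electronic energy, above the separated molecules. The reference figure is a 10.2 kcal/mol barrier at PBE0-D3(BJ)/def2-TZVP//B3LYP-D3(BJ)/def2-SVP in the gas phase, in electronic energy, above the separated molecules. The blind forecast of 21.0 kcal/mol for the barrier in electronic energy above the separated molecules at PBE0-D3(BJ)/def2-TZVP//B3LYP-D3(BJ)/def2-SVP in the gas phase came out 10.8 kcal/mol too high. Beyond the saddle point stands a -4.8 kcal/mol reaction energy at PBE0-D3(BJ)/def2-TZVP//B3LYP-D3(BJ)/def2-SVP in the gas phase, in electronic energy, between the separate, relaxed molecules of the two sides.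

The climb divides into the cost of bending each partner and the energy between them. The 28.6 kcal/mol of electronic energy to distort partner A, the 19.7 kcal/mol of electronic energy to distort partner B and the electronic interaction energy of -36.9 kcal/mol between them add up to the barrier of 11.4 kcal/mol in electronic energy above the separated molecules at B3LYP-D3(BJ)/def2-SVP in the gas phase. Across the frontier orbitals, the gap from the HOMO of partner B to the LUMO of partner A at B3LYP-D3(BJ)/def2-SVP, 8.2 eV, is larger than the gap from the HOMO of partner A to the LUMO of partner B at B3LYP-D3(BJ)/def2-SVP, 3.2 eV.

Two further measures come next, and the charges are IAO charges and the bond orders are of Wiberg's kind, in the IAO basis, at B3LYP-D3(BJ)/def2-SVP. Partner A has given up 0.40 e of charge at the transition state, and partner B has taken up 0.40 e of charge at the transition state. The carbonyl oxygen shows a charge of -0.38 e on O7 at the reactant end of the path, and then a charge of -0.54 e on O7 at the transition state. Inside partner A, the ring bonds show a bond order of 1.65 for C8-C5, a bond order of 1.17 for C2-C8 and a bond order of 1.17 for C5-C6. The aldehyde bond shows a bond order of 1.32 for C4-O7. For the new bonds, the bond order of C6-O7 at the transition state, 0.29, is smaller than that of C2-C4, 0.61. Set against the product, C2-C4 has covered 67% of the way to its product bond order at the transition state, and C6-O7 has covered 33% of the way to its product bond order. The two forming bonds have made 50% of their change in bond order on average. The calculation assigns a synchronicity of 0.67 at the transition state. The blind forecast that the transition state would be central holds: the saddle point is central.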